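`C[C:3](/[CH:4]=[C:9](/c1cccc(C#N)c1)[CH:6]=[CH2:5])=[C:2]=O`

The one bond we have to make is C2-C5, between the two ends of this chain: `C[C:3](/[CH:4]=[C:9](/c1cccc(C#N)c1)[CH:6]=[CH2:5])=[C:2]=O>>C[C:3]1=[CH:4][C:9](c2cccc(C#N)c2)=[CH:6][CH2:5][C:2]1=O`. Nothing has to be broken outright. C3-C4 rises to a double bond and C9-C6 rises to a double bond, while C2-C3, C4-C9 and C6-C5 each drop to a single bond. The step drawn here, read from left to right, is a six-electron ring closure of a dienylketene to a cyclohexa-2,4-dienone. The product on the right of the board is a six-membered ring.

Now the groups. C3, next to C2, carries a methyl group; C9, bonded to C6, carries a benzene ring with a cyano group; C5 is a methylene end. That leaves us a few open questions. How close are C2 and C5 at the saddle point? How far has the new bond come there, and what has happened along the chain? Does charge move at the two ends? How high is the climb, and where does the step end?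

By bond order is meant the Wiberg bond order in the IAO basis, by charge the IAO charge, at B3LYP-D3(BJ)/def2-SVP. We take the geometry now: the optimised saddle point has a C2-C5 distance of 2.23 Å at the transition state, and we set beside it a C2-C5 distance of 1.52 Å at the product end of the path. The new bond carries a C2-C5 bond order of 0.26 at the transition state, and C2-C5 has covered 25% of the way to its product bond order. This is an early transition state. Let us walk along the chain at that same point, where we find a C3-C4 bond order of 1.28 at the transition state and a C9-C6 bond order of 1.20. Beside them stand a C2-C3 bond order of 1.42, a C4-C9 bond order of 1.50 and a C6-C5 bond order of 1.64. Along the path the bonds change in one stage.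

What about the charges at the two ends of the new bond? The calculation has C2 with a charge of 0.44 e at the reactant end of the path and C2 with a charge of 0.39 e at the transition state. For the other end we write down C5 with a charge of -0.28 e at the reactant end of the path and C5 with a charge of -0.32 e at the transition state.

So to the height of the climb. Energies are given in electronic energy at ωB97M-V/def2-TZVP//B3LYP-D3(BJ)/def2-SVP in the gas phase, unless something else is named, and a barrier is counted from the minimum at the reactant end of the path. For this ring closure we get a 10.1 kcal/mol barrier in electronic energy above the minimum at the reactant end of the path at ωB97M-V/def2-TZVP//B3LYP-D3(BJ)/def2-SVP in the gas phase. Does a continuum medium move that number? Going from the gas phase to the SMD (solvation model based on density) continuum model of acetonitrile at B3LYP-D3(BJ)/def2-SVP, in electronic energy, moves the barrier, counted from the minimum at the reactant end of the path, by 0.8 kcal/mol, which counts as about the same. And where does the step end? The path closes with a -33.2 kcal/mol reaction energy in electronic energy between the minima at the two ends of the path at ωB97M-V/def2-TZVP//B3LYP-D3(BJ)/def2-SVP in the gas phase.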